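Exam question: for the step `C(Oc1c(cccc1)[C:6](n1cncc1)=[CH2:2])c1cscc1.C[CH:8]C>>c1n([C:6]([CH2:2][CH:8](C)C)c2c(cccc2)OCc2ccsc2)cnc1`, which bonds change, what lengths do they have at the transition state, and what is the barrier?

On the left, C6 is a vinyl carbon with no hydrogen: it bears an imidazole ring, joined through a nitrogen, and a benzene ring. On the ring position next to the one bonded to C6, the benzene ring carries an ether oxygen, and a methylene group links this oxygen to a thiophene ring. C2, the double-bond partner of C6, is a methylene end with two hydrogens. C8 is the radical carbon of the isopropyl radical, with two methyl groups and one hydrogen. On the right, C2-C8 forms, C2-C6 becomes single, and the unpaired electron is drawn on C6.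

The step is an addition of a carbon radical to the unsubstituted end of a vinyl arene.

What are the lengths of these two bonds in each structure? The double bond of the substrate comes in with a C2-C6 length of 1.33 Å at the reactant end. The saddle point shows a C2-C8 distance of 2.32 Å at the transition state and a C2-C6 distance of 1.35 Å at the transition state. The drawn product has two single bonds here, with a C2-C8 distance of 1.55 Å at the end of the path and a C2-C6 distance of 1.49 Å in the path's last minimum.

How high does the barrier lie, and where does the step finish? For this answer, the zero is the complex of the two partners, with gas-phase free energy (Grimme's treatment of low modes, 298 K, 1 atm).

Behind coordinates and energies stands OrbMol v2, which is a neural network potential.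

The addition of the isopropyl radical to C2 has a barrier of 6.9 kcal/mol. Next comes a reaction energy of -24.6 kcal/mol, between the minima at either end. Just one starting arrangement and conformer of the partners was followed. The potential approximates ωB97M-V in def2-TZVPD.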